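Let us begin at the reactant end of the path, with two molecules on the board: `Clc1cccc([C:3]#[N+:4][O-:9])c1.CO[C:8]#[CH:7]>>CO[c:8]1[o:9][n:4][c:3](-c2cccc(Cl)c2)[cH:7]1`. The step drawn here, read from left to right, is a 1,3-dipolar cycloaddition of a nitrile oxide to an alkyne.

Read the left side with me. In the nitrile oxide, C3 carries a chlorophenyl ring and is triply bonded to N4, and N4 in turn carries O9. The drawing puts a positive charge on N4 and a negative charge on O9. In the alkyne, C7 and C8 are joined by a triple bond; C7 carries a hydrogen and C8 a methoxy group.

Now read the right side. You find a ring of five atoms. Walk round it and you pass C3, N4, O9, C8 and C7. O9 now stands between N4 and C8, and C3 between N4 and C7. C3 keeps the chlorophenyl ring, C7 keeps its hydrogen, and C8 keeps the methoxy group. N4 and O9 stay joined. So two bonds must form: C3-C7 and O9-C8. C3-N4 and C7-C8, triple bonds on the left, both stand in the ring on the right.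

You need two conventions for the walk along the path. Energies are given in electronic energy at B3LYP-D3(BJ)/def2-SVP in the gas phase and a barrier is counted from the complex of the two partners, unless something else is named. Also, the bond orders are of Wiberg's kind, in the IAO basis.

Fix your eye on the two pairs of atoms that must meet, C3 with C7 and O9 with C8. In the calculation, 1% of the way along the stretch of the path in which the bonds change, the electronic energy at B3LYP-D3(BJ)/def2-SVP in the gas phase lies 11.4 kcal/mol above the complex of the two partners; C3-C7 measures 2.44 Å (bond order 0.09), O9-C8 measures 2.86 Å (0.04).

How high is the pass on this path? The climb comes out as a 14.9 kcal/mol barrier in electronic energy above the complex of the two partners at B3LYP-D3(BJ)/def2-SVP in the gas phase. Beside it stands an 18.6 kcal/mol barrier in electronic energy above the complex of the two partners at ωB97M-V/def2-TZVP//B3LYP-D3(BJ)/def2-SVP in the gas phase. The path has a single stage.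

Where on the way does the transition state lie? The transition state is reached at 17% of the stretch of the path in which the bonds change.

And how far have the two forming bonds come there? The two forming bonds have made 17% of their change in bond order at the transition state, on average: by that measure (under 40% early, over 60% late) it is early; where it lies on the way, in per cent of the stretch, is another measure.

Do C3-C7 and O9-C8 change together, or one after the other? Along the path O9-C8 lags behind C3-C7. In numbers, C3-C7 reaches half of its change at 33% of the stretch of the path in which the bonds change, and O9-C8 reaches half of its change at 65% of that stretch.

Now walk on along the path and keep your eye on C3-C7 and O9-C8. 75% of the way along the stretch of the path in which the bonds change, the electronic energy at B3LYP-D3(BJ)/def2-SVP in the gas phase lies 39.6 kcal/mol below the complex of the two partners; C3-C7 measures 1.49 Å (bond order 1.08), O9-C8 measures 1.90 Å (0.68).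

Note that the path goes on beyond the point at 75% of that stretch: the energy there is still 44.4 kcal/mol above the minimum at the product end of the path. The calculation gives a reaction energy of -84.0 kcal/mol in electronic energy between the minima at the two ends of the path at B3LYP-D3(BJ)/def2-SVP in the gas phase.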